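The bond to be made in `CS[C:9]([O:1][CH2:3][C:8](C(C)(C)C)=[CH2:6])=[S:7]>>CS[C:9](=[O:1])[S:7][CH2:6][C:8](C(C)(C)C)=[CH2:3]` is S7-C6, and the bond to be broken is O1-C3. As drawn, from left to right, this step is a concerted [3,3] rearrangement of an O-allylic thiono compound to the S-allylic thiolo compound. In the reactant, C9 is a thiocarbonyl carbon: it carries the double-bonded sulfur S7, the oxygen O1 and a methylthio group. O1 links C9 to the methylene carbon C3, and C3 is attached to C8. C8 bears a tert-butyl group and is double-bonded to the terminal methylene carbon C6. The atoms S7, C9, O1, C3, C8 and C6 thus make up an open chain with S7 and C6 at its ends. At the saddle point these reacting atoms form a ring of six atoms in a boat form. In the product, S7 is bonded to C6 through the new bond. C9-O1 rises to a double bond, which makes C9 a carbonyl carbon, and S7-C9 drops to a single bond. C3-C8 rises to a double bond and C8-C6 drops to a single bond, which makes C3 the terminal methylene carbon. On geometries from B3LYP-D3(BJ)/def2-SVP throughout: electronic energies in the gas phase, with barriers from the reactant at its lowest located minimum. 24.9 kcal/mol at B3LYP-D3(BJ)/def2-SVP, 30.5 kcal/mol at ωB97M-V/def2-TZVP: this step's barrier moves by +5.6 kcal/mol between the two. The class's own record, 201 steps computed alike: a median move of +5.1 kcal/mol, eight of ten from +4.1 kcal/mol to +5.8 kcal/mol: this step lies inside that span. Take the barrier at B3LYP-D3(BJ)/def2-SVP of a next step computed alike and add the median of its class; the barrier at ωB97M-V/def2-TZVP should lie within 1.0 kcal/mol of that: the sum lay that near in eight of ten or more of the steps counted. With nothing added this step's barriers at B3LYP-D3(BJ)/def2-SVP and at ωB97M-V/def2-TZVP lie 5.6 kcal/mol apart; adding the median gives 30.0 kcal/mol and leaves 0.5 kcal/mol: within the allowance. This step is one of the 201 steps counted.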